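`CC[C:1]#[N+:7][N-:4]C.C1COC([C:6]#[N:2])O1>>CC[c:1]1[n:7][n:4](C)[c:6](C2OCCO2)[n:2]1`

`CC[C:1]#[N+:7][N-:4]C.c1coc([C:6]#[N:2])n1>>CC[c:1]1[n:7][n:4](C)[c:6](-c2ncco2)[n:2]1`

The two reactions shown share their class: either one, taken from left to right as drawn, is a 1,3-dipolar cycloaddition of a nitrile imine to a cyano group.

One thing separates the two: the group on C6, a 1,3-dioxolan-2-yl ring in the 1,3-dioxolan-2-yl member, an oxazol-2-yl ring in the oxazol-2-yl member. The 1,3-dioxolan-2-yl ring has five atoms, three carbons and two oxygens, and is joined to C6 through the carbon between the oxygens. The oxazol-2-yl ring has five atoms too, three carbons, one oxygen and one nitrogen, and is joined to C6 through the carbon between oxygen and nitrogen. Left-hand side, in both members: a nitrile imine with an ethyl group on C1, C1 triple-bonded to N7, N7 bonded to N4 and a methyl group on N4; N7 carries the positive formal charge, N4 the negative one. Its partner is the cyano compound, with C6 triple-bonded to N2. Right-hand side: one molecule, with a five-membered ring running C1, N7, N4, C6, N2. New bonds: C1-N2 and N4-C6. No bond is gone outright; the two formal charges are. C1-N7 and N2-C6 are drawn triple on the left-hand side and are ring bonds on the right-hand side. The changed group sits directly on an atom whose bonds change, on both sides: on the cyano carbon C6 on the left-hand side, and on the ring carbon C6, between N4 and N2, on the right-hand side.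

Structures are not part of the comparison: reactants and products are those optimised at B3LYP-D3(BJ)/def2-SVP for both levels; what is compared throughout is the electronic reaction energy in the gas phase; lower means more negative or less positive, and a lower member is named only where the two differ by more than 1.0 kcal/mol; both reaction energies are defined alike: the difference between the separate, relaxed molecules of the two sides, with the left-hand side subtracted.

At B3LYP-D3(BJ)/def2-SVP the 1,3-dioxolan-2-yl member shows a reaction energy of -90.2 kcal/mol, the oxazol-2-yl member one of -92.5 kcal/mol: a difference of 2.3 kcal/mol, and the oxazol-2-yl member lies lower.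

For the reaction energy at ωB97M-V/def2-TZVP the calculation returns -91.6 kcal/mol for the 1,3-dioxolan-2-yl member and -94.6 kcal/mol for the oxazol-2-yl member: the oxazol-2-yl member is lower in reaction energy by 3.0 kcal/mol.

On paper, the oxazol-2-yl member's reaction forwards and the 1,3-dioxolan-2-yl member's backwards add up to an exchange, whose energy is the oxazol-2-yl member's reaction energy less the 1,3-dioxolan-2-yl member's.

The shifts from B3LYP-D3(BJ)/def2-SVP to ωB97M-V/def2-TZVP are -1.4 kcal/mol (the 1,3-dioxolan-2-yl member) and -2.1 kcal/mol (the oxazol-2-yl member); the difference reads -2.3 kcal/mol at B3LYP-D3(BJ)/def2-SVP and -3.0 kcal/mol at ωB97M-V/def2-TZVP and so changes by 0.7 kcal/mol.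

For 30 counted pairs from 34 reactions of the class, 0.6 kcal/mol is the median size of a difference's change, 2.0 kcal/mol that of a reaction energy's shift; in eight pairs out of ten the change is 1.1 kcal/mol or less; ranking is possible at B3LYP-D3(BJ)/def2-SVP for 20 pairs: at ωB97M-V/def2-TZVP the ranking comes out the same in 20, opposite in none, too close to call in none; this pair is one of the pairs counted for the class.

Looking ahead to the next pair of this class, the difference at B3LYP-D3(BJ)/def2-SVP serves as the estimate at ωB97M-V/def2-TZVP, to within 1.1 kcal/mol eight times out of ten; the lower member stays the lower in 20 of 20 pairs that can be ranked; one reaction energy alone shifts by 2.0 kcal/mol in the median, at least double the 0.6 kcal/mol of a difference; what is measured is the change of level, not the error of either level.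

For this pair the rule is off by 0.7 kcal/mol, a miss within the 1.1 kcal/mol that covers eight pairs in ten; at B3LYP-D3(BJ)/def2-SVP as at ωB97M-V/def2-TZVP, the lower reaction energy belongs to the oxazol-2-yl member.

How often such an estimate holds was counted on some computed cases of the class; for further cases it may hold less often.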